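We start with what is drawn: `C[C:8](=[CH2:3])[C:2](F)=[CH2:5].Fc1cc(F)cc(C[CH:1]=[O:6])c1>>C[C:8]1=[C:2](F)[CH2:5][O:6][C@H:1](Cc2cc(F)cc(F)c2)[CH2:3]1`. On the left stands a chain of four carbons, C3, C8, C2 and C5, with a methyl group on C8 and a fluorine on C2, while C3 and C5 are bare methylene ends. Beside it stands an aldehyde, with C1 double-bonded to O6, and a methylene links C1 to a difluorophenyl ring. Reading one side against the other, we see C3-C1 and C5-O6 form, so a six-membered ring closes through O6. C8-C2 rises to a double bond, and C3-C8, C2-C5 and C1-O6 each drop to a single bond.

As drawn, from left to right, this step is a hetero-Diels-Alder reaction of a diene with a heterodienophile.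

The forecaster thought the aldehyde an ordinary one. It thought the difluorophenyl ring too remote to do much for the carbonyl. The forecaster reasoned that the methyl group would help the diene a little, and it reasoned that the fluorine would slightly blunt it. The forecaster expected a demanding step with no Lewis acid to help. For the overall energy, the forecaster reasoned that two pi bonds would be traded for two sigma bonds. It thought the strong carbonyl pi bond would leave the step less downhill than an all-carbon analogue, but it expected the strong new carbon-oxygen sigma bond to offset that.

Now we fix our convention: unless something else is named, barriers are counted from the separated molecules and given in electronic energy, in the gas phase, at ωB97M-V/def2-TZVP//B3LYP-D3(BJ)/def2-SVP. The calculation gives the step a 25.9 kcal/mol barrier in electronic energy above the separated molecules at ωB97M-V/def2-TZVP//B3LYP-D3(BJ)/def2-SVP in the gas phase. The blind forecast of 28.0 kcal/mol for the barrier in electronic energy above the separated molecules at ωB97M-V/def2-TZVP//B3LYP-D3(BJ)/def2-SVP in the gas phase turned out 2.1 kcal/mol too high.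

Let us walk through the kinds of energy. With zero-point energy in the count, we have a 27.5 kcal/mol barrier in electronic energy with zero-point energy above the separated molecules at ωB97M-V/def2-TZVP//B3LYP-D3(BJ)/def2-SVP in the gas phase. Enthalpy comes next, with a 26.9 kcal/mol barrier in enthalpy above the separated molecules at ωB97M-V/def2-TZVP//B3LYP-D3(BJ)/def2-SVP in the gas phase. Then we write a 40.9 kcal/mol barrier in free energy (harmonic, 1 atm) above the separated molecules at ωB97M-V/def2-TZVP//B3LYP-D3(BJ)/def2-SVP in the gas phase. The treatment after Grimme places each vibration's entropy between that of a harmonic oscillator and that of a free rotor, the softer the vibration the closer to the rotor, while zero-point energy and enthalpy stay harmonic. That treatment brings us a 41.8 kcal/mol barrier in free energy (low modes after Grimme, 1 atm) above the separated molecules at ωB97M-V/def2-TZVP//B3LYP-D3(BJ)/def2-SVP in the gas phase. The standard state remains, and here we have a 39.0 kcal/mol barrier in free energy (harmonic, 1 M) above the separated molecules at ωB97M-V/def2-TZVP//B3LYP-D3(BJ)/def2-SVP in the gas phase, beside a 39.9 kcal/mol barrier in free energy (low modes after Grimme, 1 M) above the separated molecules at ωB97M-V/def2-TZVP//B3LYP-D3(BJ)/def2-SVP in the gas phase.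

Now we move the zero. The other place to start is the minimum at the reactant end of the path, where the two partners sit together. There we write a 28.8 kcal/mol barrier in electronic energy above the complex of the two partners at ωB97M-V/def2-TZVP//B3LYP-D3(BJ)/def2-SVP in the gas phase. The same zero carries a 32.1 kcal/mol barrier in free energy (harmonic, 1 atm) above the complex of the two partners at ωB97M-V/def2-TZVP//B3LYP-D3(BJ)/def2-SVP in the gas phase. With the softer treatment of low modes, we have a 31.3 kcal/mol barrier in free energy (low modes after Grimme, 1 atm) above the complex of the two partners at ωB97M-V/def2-TZVP//B3LYP-D3(BJ)/def2-SVP in the gas phase.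

That leaves where the step leads, the ring `CC1=C(F)CO[C@H](Cc2cc(F)cc(F)c2)C1`. We note a -28.5 kcal/mol reaction energy in electronic energy between the separate, relaxed molecules of the two sides at ωB97M-V/def2-TZVP//B3LYP-D3(BJ)/def2-SVP in the gas phase. The blind forecast of -22.0 kcal/mol for the reaction energy in electronic energy between the separate, relaxed molecules of the two sides at ωB97M-V/def2-TZVP//B3LYP-D3(BJ)/def2-SVP in the gas phase turned out 6.5 kcal/mol too high. We also have a -25.6 kcal/mol reaction energy in electronic energy between the minima at the two ends of the path at ωB97M-V/def2-TZVP//B3LYP-D3(BJ)/def2-SVP in the gas phase. The calculation ends on a -24.1 kcal/mol reaction energy in electronic energy between the minima at the two ends of the path at B3LYP-D3(BJ)/def2-SVP in the gas phase.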